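`Fc1ccc([C@H:7]2[CH:2]=[CH:9][S:4]2)cc1>>Fc1ccc(/[CH:7]=[CH:2]/[CH:9]=[S:4])cc1`

`C1CCC([C@@H:7]2[CH:2]=[CH:9][S:4]2)C1>>C1CCC(/[CH:7]=[CH:2]/[CH:9]=[S:4])C1`

The two reactions drawn here belong to one class: read from left to right, each is a four-electron ring opening of a 2H-thiete.

The single change between the two structures is the group on C7: the 4-fluorophenyl member carries a benzene ring there, with fluorine para to the point of attachment, and the cyclopentyl member carries a saturated carbocycle bonded through one of its ring carbons. Everything else in the two molecules is drawn alike. Each reactant is a four-membered ring of three carbon atoms and one sulfur atom, holding one carbon-carbon double bond. Around the ring, C7 is bonded to C2, C2 to C9 by the double bond, C9 to S4, and S4 to C7, which also bears one hydrogen. In both reactions S4-C7 breaks, which opens the ring. C2-C7 rises to a double bond, C9-C2 drops to a single bond, and S4-C9 rises to a double bond. The varied group therefore stands directly on a reacting atom, at one end of the bond that breaks. Each product is an open chain capped by a thioaldehyde, with C9 as its carbon and S4 as its sulfur, and the alkene between C7 and C2 is drawn trans, with the group on C7 opposite C9.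

The zero of both barriers is the reactant at its lowest located minimum; no structure is optimised anew in the solvent model: the geometries are the gas-phase ones; the numbers compared are electronic energies at B3LYP-D3(BJ)/def2-SVP; at 1.0 kcal/mol or less a gap counts as too close to call. For the 4-fluorophenyl member the barrier in the gas phase is 14.0 kcal/mol, for the cyclopentyl member it is 21.9 kcal/mol; the gap is 7.9 kcal/mol, and the lower barrier is the 4-fluorophenyl member's. In a conductor-like polarizable continuum model of toluene the barrier is 13.1 kcal/mol for the 4-fluorophenyl member and 21.0 kcal/mol for the cyclopentyl member; the gap is 7.9 kcal/mol, and the lower barrier is the 4-fluorophenyl member's. The 4-fluorophenyl member's barrier moves by -0.9 kcal/mol from the gas phase to the conductor-like model of toluene, the cyclopentyl member's by -0.9 kcal/mol; the gap, the cyclopentyl member's barrier less the 4-fluorophenyl member's, stays at +7.9 kcal/mol: unchanged to the tenth. Across 114 counted pairs of 91 reactions in this class, a single barrier moves by a median of 0.6 kcal/mol, the gap of a pair by a median of 0.2 kcal/mol, signs left aside; eight of ten gaps stay within 0.5 kcal/mol; 72 of the pairs have a gap that is called in the gas phase: in the conductor-like model of toluene the order is kept in 69 of these, turned round in none and too close to call in 3; this pair is among those counted. For a further pair of this class, the gap in the conductor-like model of toluene is estimated as the gap in the gas phase, plus or minus 0.5 kcal/mol in eight cases of ten; a barrier by itself moves by 0.6 kcal/mol in the median, at least twice as far as a gap (0.2 kcal/mol); the 0.5 kcal/mol comes from the spread of the gaps' moves and says nothing of the error of the continuum model. Here the gap moves by 0.0 kcal/mol, which is within the allowance of 0.5 kcal/mol; the order of the two holds, with the 4-fluorophenyl member the lower in the gas phase as in the conductor-like model of toluene.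

How often such an estimate holds was counted on some computed cases of the class; for further cases it may hold less often.

On the same geometries the more reliable ωB97M-V/def2-TZVP gives gas-phase barriers of 21.6 kcal/mol for the 4-fluorophenyl member and 27.4 kcal/mol for the cyclopentyl member.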